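Look at this case the way the forecaster had to. It could see the two structures, the bonds that change, the level and the medium; it could see no number of the calculation. You start from the same place, with the step as drawn: `ClC(Cl)(Cl)[C:1](=[NH:5])[O:6][CH2:7]/[CH:9]=[CH:8]/c1ccncc1>>ClC(Cl)(Cl)[C:1]([NH:5][C@@H:8](c1ccncc1)[CH:9]=[CH2:7])=[O:6]`

What can you read off it? C1 carries the trichloromethyl group, is double-bonded to N5 and is single-bonded to O6. O6 is bonded to the methylene carbon C7, C7 is joined to C9, and C9 is double-bonded to C8, which carries the pyridine ring.

The step drawn here, read from left to right, is a [3,3]-sigmatropic rearrangement of an allylic imidate to an amide (the Overman type).

Which bonds have to change? N5-C8 forms and O6-C7 breaks. C1-O6 rises to a double bond and N5-C1 drops to a single bond. C7-C9 rises to a double bond and C9-C8 drops to a single bond.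

What did the forecaster make of this? The forecaster reasoned that the trichloromethyl group would make the carbon-oxygen bond of the imidate easy to lengthen, since the developing carbonyl should be strongly stabilized (probably a mistaken reason: this electron-withdrawing group stabilizes negative charge on the imidate fragment rather than the carbonyl itself). It reasoned that the allyl fragment would carry partial positive charge in the transition state, spread into the pyridine ring at C8. The forecaster concluded that the nitrogen-carbon bond could stay long with the carbon-oxygen bond already well stretched. It expected a transition state with the forming nitrogen-carbon bond longer than the breaking carbon-oxygen bond. For the barrier the forecaster argued from a thermal shift needing no catalyst, and it thought the positive character at the pyridine ring would lower the barrier a little against a bare allyl case. The forecaster judged that bond breaking would run ahead of bond making and that the exothermicity would pull the saddle toward the reactant side. It concluded that the transition state would be central.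

So what comes out of the calculation? What follows is electronic energy with zero-point energy at ωB97X-D/def2-TZVP on geometries from B3LYP-D3(BJ)/def2-SVP in the gas phase, with each barrier counted from the minimum at the reactant end of the path, wherever nothing else is named. The step carries a -13.8 kcal/mol reaction energy at ωB97X-D/def2-TZVP//B3LYP-D3(BJ)/def2-SVP in the gas phase, in electronic energy with zero-point energy, between the minima at the two ends of the path. For the climb to the saddle point you get a barrier of 34.4 kcal/mol at ωB97X-D/def2-TZVP//B3LYP-D3(BJ)/def2-SVP in the gas phase, in electronic energy with zero-point energy, above the minimum at the reactant end of the path. The blind forecast of 27.0 kcal/mol for the barrier in electronic energy with zero-point energy above the minimum at the reactant end of the path at ωB97X-D/def2-TZVP//B3LYP-D3(BJ)/def2-SVP in the gas phase lies 7.4 kcal/mol under the calculated value.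

Now go to the saddle point, where the six atoms N5, C1, O6, C7, C9 and C8 lie roughly as in the chair form of cyclohexane. What has happened to the breaking bond? You start from an O6-C7 distance of 1.44 Å at the reactant end of the path, and the saddle point has an O6-C7 distance of 2.03 Å at the transition state. The forecast of 1.95 Å for O6-C7 is 0.08 Å shorter than the calculated value and counts as a hit.

And the forming bond? The product end has an N5-C8 distance of 1.47 Å at the product end of the path, and the saddle point has an N5-C8 distance of 2.23 Å at the transition state. The forecast of 2.25 Å for N5-C8 is 0.02 Å longer than the calculated value and counts as a hit.

Two further measures help you here. By bond order is meant the Wiberg bond order in the IAO basis, by charge the IAO charge, at B3LYP-D3(BJ)/def2-SVP. You find a bond order of 0.28 for N5-C8 at the transition state and a bond order of 0.33 for O6-C7. On the imidate side the saddle point has a bond order of 1.42 for C1-O6 beside a bond order of 1.55 for N5-C1. On the other side stand a bond order of 1.46 for C7-C9 and a bond order of 1.43 for C9-C8.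

Take the charges next. The path has O6 with a charge of -0.33 e at the reactant end of the path, then O6 with a charge of -0.43 e at the transition state. Across the ring stand C8 with a charge of -0.12 e at the reactant end of the path, then C8 with a charge of -0.01 e at the transition state.

How much of the change is done at the saddle point? N5-C8 has covered 29% of the way to its product bond order, and O6-C7 has covered 63% of the way to its product bond order. As for the sequence, along the path O6-C7 changes before N5-C8. The path has a single stage. On average the two forming and breaking bonds stand at 46% of their change in bond order at the transition state. The blind forecast that the transition state would be central holds: the saddle point is central.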